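`c1ccccc1CCC(N(c1n2cc(C(N3C[CH2:1][N:3]([CH2:2]C3)[C:6](=[O:5])[CH3:4])=O)ccc2nc1C)C)=O`

A: Start with the rings. An imidazole ring and a pyridine ring are fused and share a nitrogen. A carbonyl on the pyridine ring ties this fused pair to a ring nitrogen of a piperazine. On the imidazole ring sit a methyl group and a methylated amide nitrogen, and that amide leads through its carbonyl and a chain of methylene groups to a phenyl ring.

B: The other ring nitrogen of the piperazine, N3, carries an acetyl group, with C6 holding O5 and the methyl C4. N3 also bonds to the ring methylenes C1 and C2. Here is the whole molecule: `c1ccccc1CCC(N(c1n2cc(C(N3C[CH2:1][N:3]([CH2:2]C3)[C:6](=[O:5])[CH3:4])=O)ccc2nc1C)C)=O`

A: Which motion are we following?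

B: The moving part is C6-N3, the link between the acetyl group and the piperazine ring. The motion is a turn around the carbon-nitrogen bond in a tertiary amide.

A: What supplied the numbers?

B: Energies and geometries were obtained with OrbMol v2, a neural network potential.

A: The forecaster went first, with the drawing, the kind of step and a note on the starting form, and no number. It reasoned that C1 and C2 were nearly equivalent and that the far ring nitrogen was acylated as well, so the start and end had to differ very little and the profile had to be almost symmetric. It pictured the N3 lone pair donating into the carbonyl in the planar ground state, and turning the acetyl group out of that plane breaking the overlap, after which N3 pyramidalised and the axis relaxed toward a single bond while C6-O5 shortened slightly. It favoured the saddle that placed the N3 lone pair anti to O5, avoiding repulsion between the lone pair and the oxygen. With nothing around the gas-phase molecule to stabilise its polar ground state, it judged the barrier lower than in polar media, and it thought strain between C4 and a ring methylene trimmed the barrier further by raising the planar form. It allowed the remote amide only a minor lowering, through its weak pull on N3, and it treated the heteroaromatic and phenyl parts as spectators. It then committed to a single figure.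

B: What did the calculation give for the barrier?

A: Gas-phase electronic energy is meant, measured from the starting form. The acetyl group makes a climb of 16.4 kcal/mol to the saddle point. The path started from a single initial conformer. On the barrier the forecaster named 15.5 kcal/mol, which is 0.9 kcal/mol too low.

B: And the two ends?

A: End minus start comes to 0.5 kcal/mol, and the two count as level. The drawing makes C1 and C2 equivalent: the two ends differ only in how the rest is folded. The side of O5 is held by C1 at the outset and by C2 at the finish.

B: What stands behind those energies?

A: OrbMol v2 aims to copy ωB97M-V in def2-TZVPD.

B: What happens along the axis?

A: At the outset C6-N3 is 1.37 Å, at the top 1.44 Å, at the finish 1.37 Å. For the axis at the saddle point the forecast came to 1.45 Å, 0.01 Å too long. The sum of the three bond angles at N3 moves from 360° through about 335° at the top to 360°. At the top C6-O5 measures 1.21 Å; it is 1.22 Å at the outset and 1.22 Å at the finish. C6-C4 moves from 1.51 Å through 1.50 Å at the top to 1.51 Å.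

B: How does the acetyl group sit along the way?

A: The dihedral angle O5-C6-N3-C2 runs from about -175° at the outset to 63° at the top and to about 5° at the finish. At the top the torsion O5-C6-N3-C1 comes to -65°; it is about -5° at the outset and about 175° at the finish. At the top both groups on N3 lean toward O5, one on each face of the carbonyl plane.

B: And the other crossing?

A: Just one of the two paths over the top was calculated.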